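Someone forecasting this step could see the two structures, the bonds that change, the level of theory and the medium, and could see no number of the calculation. The reaction as drawn is `CC(=O)[N-:2][N+:4](C)=[CH2:1].c1coc([C:7]#[CH:6])c1>>CC(=O)[N:2]1[N:4](C)[CH2:1][C:7](c2ccco2)=[CH:6]1`. The step drawn here, read from left to right, is a 1,3-dipolar cycloaddition of an azomethine imine to an alkyne. Partner A is `[CH2:1]=[N+:4](C)[N-:2]C(C)=O`, which bears C1, N2 and N4, and partner B is `[CH:6]#[C:7]c1ccco1`, which bears C6 and C7.

In partner A, C1 is a methylene carbon joined by a double bond to N4, and N4 also carries a methyl group and a formal positive charge. N4 is bonded to N2, which carries the acetyl group and a formal negative charge. In partner B, the triple bond joins C6 and C7; C6 bears the terminal hydrogen and C7 carries the furan ring. Two bonds form, C1-C7 and N2-C6, while C1-N4 drops to a single bond and C6-C7 drops to a double bond. The product as drawn holds a five-membered ring.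

The forecaster reasoned that N2 was the nucleophilic end of the dipole and that C6 was the open end of the alkyne. It thought the contact between these two atoms should be the shorter one at the transition state. The forecaster argued that C1-C7 would stay longer because the furan ring should shield C7 and because the electrophilic C1 should have less drive toward a carbon bearing that ring. The forecaster inferred that the geometry would lie around the midpoint of the reorganization, and it judged the transition state central.

The forecaster reasoned that the acetyl group should pull density from N2 and make the dipole less reactive toward a simple alkyne. It expected the joining of two molecules into one ordered ring to add an entropy cost. It also expected the mismatch of this pairing of ends to add a further cost. The forecaster concluded that these costs should set the free-energy barrier.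

The calculation takes up these questions in turn. In the calculation, the path runs in one stage. The optimised saddle point has a C1-C7 distance of 2.38 Å at the transition state. The forecast of 2.45 Å for C1-C7 came out 0.07 Å too long, which counts as a hit. The other forming contact stands at an N2-C6 distance of 2.22 Å. The forecast of 2.20 Å for N2-C6 came out 0.02 Å too short, which counts as a hit. For comparison, the product end of the path has a C1-C7 distance of 1.52 Å at the product end of the path and an N2-C6 distance of 1.40 Å.

The next question is how far the bonds have come. The bond orders are of Wiberg's kind, in the IAO basis and the charges are IAO charges, at B3LYP-D3(BJ)/def2-SVP. The saddle point carries a bond order of 0.23 for C1-C7 at the transition state and a bond order of 0.27 for N2-C6. Within the partners it carries a bond order of 1.49 for C1-N4 and a bond order of 2.45 for C7-C6. C1-C7 has covered 23% of the way to its product bond order, and N2-C6 has covered 24% of the way to its product bond order. On average the two forming bonds stand at 24% of their change in bond order. At the transition state, N2-C6 and C1-C7 are about equally far along. The blind forecast that the transition state would be central does not hold: the saddle point is early.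

The frontier orbitals and the charges describe the electronic side of the encounter. The gap from the HOMO of partner A to the LUMO of partner B at B3LYP-D3(BJ)/def2-SVP, 5.2 eV, is larger than the gap from the HOMO of partner B to the LUMO of partner A at B3LYP-D3(BJ)/def2-SVP, 4.4 eV. Across the two partners, partner A has given up 0.09 e of charge at the transition state, and partner B has taken up 0.09 e of charge at the transition state.

The energies come next. What follows is free energy (low modes after Grimme, 1 M) at ωB97M-V/def2-TZVP on geometries from B3LYP-D3(BJ)/def2-SVP in the gas phase, with each barrier counted from the separated molecules, wherever nothing else is named. Across the whole step the calculation has a reaction energy that comes to -49.9 kcal/mol between the separate, relaxed molecules of the two sides, in free energy (low modes after Grimme, 1 M) at ωB97M-V/def2-TZVP//B3LYP-D3(BJ)/def2-SVP in the gas phase. Reaching the saddle-point geometry has a price on each side: the electronic distortion energy of partner A at B3LYP-D3(BJ)/def2-SVP in the gas phase, 10.7 kcal/mol, is larger than that of partner B, 8.5 kcal/mol. Against this price stands an electronic interaction energy of -14.3 kcal/mol between the two distorted partners at the transition state at B3LYP-D3(BJ)/def2-SVP in the gas phase. The electronic surface carries a barrier of 5.0 kcal/mol above the separated molecules, in electronic energy at B3LYP-D3(BJ)/def2-SVP in the gas phase. For the free energy, the computed climb is a barrier of 22.5 kcal/mol above the separated molecules, in free energy (low modes after Grimme, 1 M) at ωB97M-V/def2-TZVP//B3LYP-D3(BJ)/def2-SVP in the gas phase. The blind forecast of 30.0 kcal/mol for the barrier in free energy (low modes after Grimme, 1 M) above the separated molecules at ωB97M-V/def2-TZVP//B3LYP-D3(BJ)/def2-SVP in the gas phase came out 7.5 kcal/mol too high.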